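`C[S:9]Cc1ccc(F)cc1.C#C[CH2:7][Br:2]`

Two bonds to track: S9-C7 forms and C7-Br2 breaks. The step as drawn: `C[S:9]Cc1ccc(F)cc1.C#C[CH2:7][Br:2]>>C#C[CH2:7][S@@+:9](C)Cc1ccc(F)cc1.[Br-:2]`. As drawn, from left to right, this step is a bimolecular alkylation of a sulfide by an alkyl halide to a sulfonium salt.

Reading the left side: S9 is a neutral sulfur carrying a methyl group and a benzyl group whose ring has a fluorine para to the methylene. C7 is the methylene carbon of the other molecule, bonded to an alkyne carbon on one side and to Br2 on the other. On the right, S9 has three carbon neighbours and a formal positive charge, with C7 now among them, and Br2 stands alone as bromide with a formal negative charge. So two neutral molecules go in and two separate ions come out. The alkyne and the aromatic ring are drawn unchanged on both sides.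

Note to self: the barrier of this one saddle point is several numbers, all correct, so each time I write down which one I mean. Counted from what, the separated molecules or the complex they form? How far does the number move when the geometries stay put and the level of theory changes? And what does the surrounding continuum do to it?

Convention for everything below: what follows is electronic energy at ωB97M-V/def2-TZVP on geometries from B3LYP-D3(BJ)/ma-def2-SVP (with p functions on hydrogen) in a conductor-like polarizable continuum model of acetonitrile wherever nothing else is named, with each barrier counted from the separated molecules; the geometries were optimised in that medium too. Under this convention the saddle point carries a 16.9 kcal/mol barrier in electronic energy above the separated molecules at ωB97M-V/def2-TZVP//B3LYP-D3(BJ)/ma-def2-SVP (with p functions on hydrogen) in a conductor-like polarizable continuum model of acetonitrile.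

Now the other zero, the complex of the two partners, a minimum of its own at the reactant end of the path. Counted from there, the same saddle point carries a 21.9 kcal/mol barrier in electronic energy above the complex of the two partners at ωB97M-V/def2-TZVP//B3LYP-D3(BJ)/ma-def2-SVP (with p functions on hydrogen) in a conductor-like polarizable continuum model of acetonitrile. How far apart do the two zeros lie at the level of the geometries? Counted from the complex of the two partners the barrier in electronic energy at B3LYP-D3(BJ)/ma-def2-SVP (with p functions on hydrogen) in a conductor-like polarizable continuum model of acetonitrile is 5.8 kcal/mol higher than counted from the separated molecules. One caution: in a basis of this size each partner borrows the other's basis functions once the two are close, which lowers the complex and the transition state by a few kcal/mol against the separated molecules (basis-set superposition).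

Next, the level of theory. Nothing about the structures moves in this comparison; only the energy evaluated on them changes. What does each level give? Side by side, with the saddle point and the minima on both sides kept as optimised at B3LYP-D3(BJ)/ma-def2-SVP (with p functions on hydrogen), the barrier in electronic energy above the separated molecules in a conductor-like polarizable continuum model of acetonitrile comes to 7.5 kcal/mol at B3LYP-D3(BJ)/ma-def2-SVP (with p functions on hydrogen), 8.2 kcal/mol at B3LYP-D3(BJ)/def2-TZVP, 11.9 kcal/mol at PBE0-D3(BJ)/def2-TZVP and 16.9 kcal/mol at ωB97M-V/def2-TZVP.

Last, taking the three continua one at a time: going from the gas phase to a conductor-like polarizable continuum model of dichloromethane at B3LYP-D3(BJ)/ma-def2-SVP (with p functions on hydrogen), both on the geometries optimised in a conductor-like polarizable continuum model of acetonitrile, in electronic energy, lowers the barrier, counted from the separated molecules, by 7.5 kcal/mol. Next, going from the gas phase to a conductor-like polarizable continuum model of acetonitrile at B3LYP-D3(BJ)/ma-def2-SVP (with p functions on hydrogen), both on the geometries optimised in a conductor-like polarizable continuum model of acetonitrile, in electronic energy, lowers the barrier, counted from the separated molecules, by 8.7 kcal/mol. And for the third, going from the gas phase to a conductor-like polarizable continuum model of water at B3LYP-D3(BJ)/ma-def2-SVP (with p functions on hydrogen), both on the geometries optimised in a conductor-like polarizable continuum model of acetonitrile, in electronic energy, lowers the barrier, counted from the separated molecules, by 8.9 kcal/mol.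

Where does the step lead? The path ends with a reaction energy in electronic energy between the minima at the two ends of the path at B3LYP-D3(BJ)/ma-def2-SVP (with p functions on hydrogen) in a conductor-like polarizable continuum model of acetonitrile that comes to -7.3 kcal/mol. The step shows a reaction energy in electronic energy between the minima at the two ends of the path at ωB97M-V/def2-TZVP//B3LYP-D3(BJ)/ma-def2-SVP (with p functions on hydrogen) in a conductor-like polarizable continuum model of acetonitrile that comes to -7.3 kcal/mol.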